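Which bonds have to be made and broken in `O=[C:9]=[CH:3]F.COCC[CH:8]=[O:6]>>COCC[C@H:8]1[C@@H:3](F)[C:9](=O)[O:6]1`, and how high is the barrier of that step?

The step drawn here, read from left to right, is a [2+2] cycloaddition of a ketene with a carbonyl compound to a beta-lactone. Two bonds have to be made: C3-C8 and C9-O6. No bond is cut outright. C3-C9 drops to a single bond, and C8-O6 drops to a single bond. Four labelled atoms take part, two from each molecule.

Take the two molecules one at a time. The ketene `O=[C:9]=[CH:3]F` has four heavy atoms: an unlabelled oxygen doubly bonded to C9, C9 doubly bonded to C3, and a fluorine on C3. C9 carries no other group, and C3 carries one hydrogen beside its fluorine. The aldehyde `COCC[CH:8]=[O:6]` has its carbonyl group in C8 and O6. C8 carries one hydrogen and a chain of two methylene groups, and the end of that chain bears a methoxy group.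

Now pair the atoms. C3 of the ketene meets C8, the carbonyl carbon of the aldehyde, and C9 of the ketene meets O6, the carbonyl oxygen. The methoxy group and the methylene groups of the chain stand apart from the bonds that change.

The product `COCC[C@@H:8]1[O:6][C:9](=O)[C@@H:3]1F` has a new four-membered ring, running through C3, C8, O6 and C9 in turn. C9 is now the carbonyl carbon of a lactone and keeps the unlabelled oxygen as its carbonyl oxygen. C3 bears its hydrogen and fluorine, C8 bears its hydrogen and the chain, and each of the two is now a stereocentre, drawn with a definite configuration.

Counted from the separated molecules: electronic energies, gas phase, geometries from B3LYP-D3(BJ)/def2-SVP throughout. +5.9 kcal/mol: by so much this step's barrier moves from B3LYP-D3(BJ)/def2-SVP, 13.8 kcal/mol, to ωB97M-V/def2-TZVP, 19.7 kcal/mol. Its class, 357 steps computed alike, has a median of +4.8 kcal/mol for that change, with eight of ten from +3.5 kcal/mol to +6.6 kcal/mol: this step lies inside that span. What to allow for on a next step of this class computed alike: 1.8 kcal/mol around the barrier at B3LYP-D3(BJ)/def2-SVP with the class's median added, as in eight of ten or more of these steps. Held against this step: the sum, 18.6 kcal/mol, lies 1.1 kcal/mol from the barrier at ωB97M-V/def2-TZVP, 19.7 kcal/mol: inside the allowance.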